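I start with what is drawn. The reactant is `C[Si](C)(C)Oc1ccc(-[c:3]2[n:2][s:1][c:7](=O)[o:8]2)cc1`. Its heterocycle is a five-membered ring. I walk round it by label. S1 is bonded to N2 and to C7. N2 is bonded to C3. C3 is bonded to O8, and O8 closes the ring at C7.

Now the groups. C3 carries a benzene ring. That benzene ring holds a trimethylsilyloxy group at the para position, on the side away from C3. Silicon carries three methyl groups. C7 carries an exocyclic carbonyl oxygen. O8 sits next to that carbonyl carbon, so C7 has two oxygens attached. S1 and N2 carry no substituent.

Now the right-hand side. I see `C[Si](C)(C)Oc1ccc([C:3]#[N+:2][S-:1])cc1` and `O=[C:7]=[O:8]`. C7 leaves with both its oxygens. C3, N2 and S1 stay with the aryl group as a chain of three atoms. That chain is drawn with a formal positive charge on N2 and a formal negative charge on S1.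

The step drawn here, read from left to right, is a loss of carbon dioxide from a 1,3,4-oxathiazol-2-one to a nitrile sulfide.

I list the bonds. Two bonds break: C3-O8 and S1-C7. No new bond forms. C3-N2 gains triple-bond character. C7-O8 rises to a double bond. That makes four changes, all inside the ring. Nothing on the benzene ring or the silicon stands in my list.

What would one expect from these structures alone? A forecaster looked at them with no numbers in hand. The forecaster reasoned that S1-C7 was the weaker of the two breaking bonds. It argued that sulfur was soft and polarizable and that the carbonyl carbon was already electron-poor. It expected S1-C7 to stretch first and C3-O8 to lag. The forecaster thought that C3-O8 would break only once the sulfur had largely detached. The forecaster judged that the leaving carbon dioxide and the high-energy dipole would roughly balance in energy. It concluded that the transition state should sit near the middle of the path. It reasoned that the step would need heating well above room temperature, and it guessed its barrier from that. It expected a single concerted stage through one transition state.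

Now the calculation. I walk the path from the reactant end, one stop at a time. Energies are given in electronic energy at B3LYP-D3(BJ)/def2-SVP in the gas phase, unless something else is named, and a barrier is counted from the minimum at the reactant end of the path. By bond order is meant the Wiberg bond order in the IAO basis, by charge the IAO charge. At each stop I read the two breaking bonds and the energy.

I stop near the start of the stretch. At 1% of the stretch of the path in which the bonds change the electronic energy at B3LYP-D3(BJ)/def2-SVP in the gas phase is 6.4 kcal/mol above the minimum at the reactant end of the path, with C3-O8 at 1.46 Å (bond order 0.95), S1-C7 at 1.83 Å (0.98).

Next question: where is the top of the climb? The transition state comes at 47% of the stretch of the path in which the bonds change.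

How high is that top? I get a barrier in electronic energy above the minimum at the reactant end of the path at B3LYP-D3(BJ)/def2-SVP in the gas phase that comes to 33.0 kcal/mol. Beside it stands a barrier in electronic energy above the minimum at the reactant end of the path at ωB97M-V/def2-TZVP//B3LYP-D3(BJ)/def2-SVP in the gas phase that comes to 40.3 kcal/mol. On height, the blind forecast of 32.0 kcal/mol for the barrier in electronic energy above the minimum at the reactant end of the path at B3LYP-D3(BJ)/def2-SVP in the gas phase lies 1.0 kcal/mol under the calculated value and counts as a hit. Position next: the blind forecast that the transition state would be central does not hold: judged by how far the bond changes have come, the transition state is late.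

Do C3-O8 and S1-C7 change together, or one after the other? The forecast that S1-C7 would change before C3-O8 along the path does not hold: along the path S1-C7 lags behind C3-O8. I want a place on the stretch for each bond. C3-O8 reaches half of its change at 31% of the stretch of the path in which the bonds change, and S1-C7 reaches half of its change at 49% of that stretch.

And the profile as a whole, how many stages does it have? The blind forecast that the path would run in one stage holds: the path runs in one stage.

I go past the top and read the same two bonds again. At 76% of the stretch of the path in which the bonds change the electronic energy at B3LYP-D3(BJ)/def2-SVP in the gas phase is 26.0 kcal/mol above the minimum at the reactant end of the path, with C3-O8 at 2.35 Å (bond order 0.05), S1-C7 at 2.46 Å (0.25). At 76% of that stretch the path is not yet at its end: the energy there lies 17.5 kcal/mol above the minimum at the product end of the path. The calculation gives a reaction energy in electronic energy between the minima at the two ends of the path at B3LYP-D3(BJ)/def2-SVP in the gas phase that comes to 8.5 kcal/mol. At this level and between these minima, the step is more uphill than the rough balance that the forecaster expected.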